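In the reactant `N[C:8](=[O:7])[CH2:6][C@H:1]1C[O:3]1` a three-membered ring of two carbons and the oxygen O3 carries a side chain at C1. That chain begins with the methylene carbon C6, and C6 is bonded to the carbonyl carbon C8 of a primary amide. C8 bears the amino group and the doubly bonded oxygen O7. The reacting atoms are thus a ring carbon, the ring oxygen, the methylene carbon next to the ring, and the two atoms of the carbonyl group.

The product `N[C-:8]=[O+:7][CH:1]1C[O:3][CH2:6]1` holds a four-membered ring in which O3 sits between C6 and the unlabelled methylene carbon. O7 is now attached to C1 and carries a formal positive charge, while C8 carries a formal negative charge and keeps its amino group.

Four bonds are redrawn between the two structures. C1-O3 breaks and opens the small ring. O7-C1 forms in its place. C8-C6 breaks and frees the methylene carbon from the amide. C6-O3 forms and closes the four-membered ring. The five atoms C1, O3, C6, C8 and O7 make up the ring of the transition state.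

Three things are open. Do the four changes run side by side or in sequence? Where on the path does the transition state lie? How high is it?

Two conventions are needed for the path. For the bonds, bond orders are Wiberg bond orders in the IAO basis. For the energies, barriers are counted from the minimum at the reactant end of the path; unless something else is named they are given in electronic energy, in the gas phase, at B3LYP-D3(BJ)/def2-SVP.

Where do the four atom pairs stand near the reactant end? The calculation gives the following: at 3% of the stretch of the path in which the bonds change the electronic energy at B3LYP-D3(BJ)/def2-SVP in the gas phase is 32.9 kcal/mol above the minimum at the reactant end of the path, with C6-O3 at 2.48 Å (bond order 0.01), O7-C1 at 2.11 Å (0.10), C8-C6 at 1.53 Å (0.97), C1-O3 at 1.67 Å (0.77).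

The next thing to look at is the sequence, taking one bond at C1 and one bond at C6. According to the calculation, along the path C1-O3 changes before C8-C6. For the two new bonds to oxygen, along the path O7-C1 changes before C6-O3.

What does the molecule look like at the top of the profile? The pairs to watch are the two at C6, beside the two at C1. The calculation finds that at 63% of the stretch of the path in which the bonds change the electronic energy at B3LYP-D3(BJ)/def2-SVP in the gas phase is 90.7 kcal/mol above the minimum at the reactant end of the path, with C6-O3 at 2.03 Å (bond order 0.40), O7-C1 at 1.54 Å (0.75), C8-C6 at 1.98 Å (0.52), C1-O3 at 2.06 Å (0.14).

Where is the saddle point on this scale? In the calculation, the transition state lies at 63% of the stretch of the path in which the bonds change.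

How high is the climb as a whole? On the geometry's own level the calculation gives a barrier of 90.7 kcal/mol in electronic energy above the minimum at the reactant end of the path at B3LYP-D3(BJ)/def2-SVP in the gas phase. With the second functional on the same geometries the calculation gives a barrier of 91.1 kcal/mol in electronic energy above the minimum at the reactant end of the path at ωB97M-V/def2-TZVP//B3LYP-D3(BJ)/def2-SVP in the gas phase.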